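Same on both sides of the step: every atom, every bond and the whole drawing, with the stereocentre on the cyclopropane untouched. Here is the molecule: `c1nc(c(C)cc1)[CH2:3][N:9]1[CH2:8][CH2:7][N:4]([C:6]([C@]2(CC2(C)C)c2ccc(cc2)F)=[O:1])[CH2:2][CH2:5]1`. The atoms of the moving part close the ring, and both ring nitrogens belong to it. N4 carries C6, the carbonyl carbon of an amide, and C6 leads on to a cyclopropane carbon holding a fluorophenyl group, beside a ring carbon with paired methyl groups. N9 carries C3, a methylene tied to a methylpyridine. The motion is a piperazine ring leaving its chair. The chair is the one in which C3 on N9 is equatorial. The origin of geometries and energies is a neural network potential named OrbMol v2. The ring sets out as a chair and ends as a twist-boat.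

The forecaster began from the contrast between the ring nitrogens: N4, carrying the carbonyl C6, was taken as almost flat with its lone pair tied up in the amide, and that corner was judged cheaper to deform than a saturated carbon corner, while N9 was read as staying pyramidal. The path was pictured as running through a half-chair-like arrangement with several ring torsions eclipsing at once, and the amide was thought to hold its planarity, as twisting C6 away was reckoned expensive. The crowded cyclopropane carbon, with its aryl group and gem-dimethyl neighbour, was expected to rotate only a little while pressing on the methylenes C2 and C7 and stiffening the motion slightly. The amide, being remote from N9, was felt to act mostly through the shape at N4. C3 was pictured staying pseudo-equatorial, with N9 flattening a little at the top to soften the barrier and the pyridine ring swinging freely. The twist-boat was judged to lose some staggering and gain a small contact between N4 and N9 across the ring, with the flat N4 and the lone-pair arrangement keeping the penalty below that of a carbocycle. On those grounds the forecaster settled on a barrier a little below that of the all-carbon ring and an uphill end form well under the barrier.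

Now the calculation. The potential aims to copy ωB97M-V in def2-TZVPD. What do the ring nitrogens do along the way? In the chair the total of the bond angles around N9 is about 330°, at the saddle point 346°, in the twist-boat about 335°. In the chair the angle sum at N4 is about 360°, at the saddle point 356°, in the twist-boat about 360°. The departure from flat about N4-C6 is about 15° in the transition structure. And the cost of the climb? Counting starts at the starting form, in gas-phase electronic energy. The ring climbs over a 10.6 kcal/mol barrier. One starting conformer lies behind the barrier. On the barrier the forecaster gave 9.5 kcal/mol, which is 1.1 kcal/mol too low. The end lies 5.9 kcal/mol above the start. The guess for the end minus the start, 5.0 kcal/mol, ended up 0.9 kcal/mol too low. From the twist-boat the ring faces a barrier of 4.7 kcal/mol for the way back. The other chair lies beyond this step and was not computed.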